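`C=[C:4]=[N:6][C:8]1(C)[CH2:2][CH:3]1[CH:7](C)O`

Start with what the drawing alone will vouch for. C8 carries a methyl group and the nitrogen N6. C3 carries C7, and C7 bears a methyl group and a hydroxyl group. C2 is a methylene carbon. N6 is joined by a double bond to C4, and C4 is joined by a second double bond to a terminal methylene carbon. The reactant holds a three-membered ring. Its corners are C8, C2 and C3.

The reaction as drawn is `C=[C:4]=[N:6][C:8]1(C)[CH2:2][CH:3]1[CH:7](C)O>>C=[C:4](/[N:6]=[C:8](/C)[CH:3]=[CH2:2])[CH:7](C)O`. What actually moves? C7-C4 forms, while C7-C3 breaks and C8-C2 breaks. C3-C2 rises to a double bond, C8-N6 rises to a double bond, and C4-N6 drops to a single bond. So C7 moves from C3 to C4, and the ring is gone.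

How should that run? The forecaster argued that a tetrahedral carbon such as C7 could not bridge two termini well. It expected the ring bond C8-C2 to yield first, with the cumulated unit at N6 and C4 stabilising what develops at C8. C7-C3 would loosen only once the ring was essentially open, and C7-C4 would close last. The forecaster concluded that C7-C3 would go before C7-C4 forms. Two stages were expected through one saddle: a ring opening and then a migration. The forecaster pictured the saddle as late because the carbon migration would come after it, but that reasoning is backwards: a migration still to come would make the saddle earlier, not later. The forecaster reasoned that the energy cost would come from a carbon-carbon bond breaking before the new one compensates.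

Test that link by link. Energies are given in electronic energy at B3LYP-D3(BJ)/def2-SVP in the gas phase, unless something else is named, and a barrier is counted from the minimum at the reactant end of the path; the bond orders are of Wiberg's kind, in the IAO basis.

Where does the saddle lie? The transition state comes at 58% of the stretch of the path in which the bonds change.

What do the three bonds look like there? 58% into the stretch of the path in which the bonds change, the electronic energy at B3LYP-D3(BJ)/def2-SVP in the gas phase stands at 80.6 kcal/mol above the minimum at the reactant end of the path; C7-C4 is 2.33 Å long (bond order 0.28), C7-C3 is 2.03 Å long (0.52), C8-C2 is 2.38 Å long (0.18).

Does C8-C2 really move ahead of C7-C3? Along the path C8-C2 changes before C7-C3.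

Concerning C7-C3 and C7-C4, the blind forecast that C7-C3 would change before C7-C4 along the path has the numbers leaning in its favour: they put C7-C3 ahead, though not by enough on every measure for a firm call. The forecast that the path would run in two stages does not hold: the path has a single stage. On the position of the saddle, the blind forecast that the transition state would be late does not hold: the three forming and breaking bonds have made 53% of their change in bond order at the transition state, on average: by that measure (under 40% early, over 60% late) it is central; where it lies on the way, in per cent of the stretch, is another measure.

How high is the climb? The calculation gives a barrier in electronic energy above the minimum at the reactant end of the path at ωB97M-V/def2-TZVP//B3LYP-D3(BJ)/def2-SVP in the gas phase that comes to 91.5 kcal/mol. Beside it stands a barrier in electronic energy above the minimum at the reactant end of the path at B3LYP-D3(BJ)/def2-SVP in the gas phase that comes to 80.6 kcal/mol. The blind forecast of 38.0 kcal/mol for the barrier in electronic energy above the minimum at the reactant end of the path at B3LYP-D3(BJ)/def2-SVP in the gas phase came out 42.6 kcal/mol too low.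

And what remains of C7-C3 and C8-C2 further on, with C7-C4 closing? 98% into the stretch of the path in which the bonds change, the electronic energy at B3LYP-D3(BJ)/def2-SVP in the gas phase stands at 36.1 kcal/mol above the minimum at the reactant end of the path; C7-C4 is 1.87 Å long (bond order 0.84), C7-C3 is 2.56 Å long (0.03), C8-C2 is 2.45 Å long (0.01).

The point at 98% of that stretch is not the path's end: its energy stands 51.5 kcal/mol above the minimum at the product end of the path. The path has a reaction energy in electronic energy between the minima at the two ends of the path at B3LYP-D3(BJ)/def2-SVP in the gas phase that comes to -15.4 kcal/mol.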